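`CC[S@@:9](=O)[O:6][CH2:3][C:1]#[C:4]C1CC1`

The bonds in this step change inside a ring of five atoms: S9, O6, C3, C1 and C4. The reaction as drawn is `CC[S@@:9](=O)[O:6][CH2:3][C:1]#[C:4]C1CC1>>CC[S@@:9](=O)(=[O:6])[C:4](C1CC1)=[C:1]=[CH2:3]`. The step drawn here, read from left to right, is a [2,3] rearrangement of a propargyl sulfinate to an allenyl sulfone.

On the left, S9 carries the ethyl group and a doubly bonded oxygen, and it is singly bonded to O6. O6 is joined to the methylene carbon C3, C3 is joined to C1, and C1 is triply bonded to C4. The cyclopropyl group sits on C4, the very carbon that has to take up S9. On the right, C4-S9 is the new bond and C3-O6 is lost. C1-C3 rises to a double bond, O6-S9 rises to a double bond, and the triple bond C4-C1 becomes a double bond.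

Anyone planning around this step has a few plain questions. How stretched is each bond at the saddle point? Which of the two has come further? Does the path pause partway? How high is the climb, and where does the step end?

The saddle point, with a single imaginary frequency of 341i cm-1, has lengths of 2.39 Å for C4-S9 and 1.98 Å for C3-O6 at the transition state. The yardsticks are C3-O6 at 1.44 Å at the reactant end of the path and C4-S9 at 1.82 Å at the product end of the path.

By bond order is meant the Wiberg bond order in the IAO basis, by charge the IAO charge, at B3LYP-D3(BJ)/def2-SVP. C4-S9 stands at 36% of its change in bond order at the transition state, and C3-O6 stands at 57% of its change in bond order. C3-O6 is further along than C4-S9 at the transition state. The two forming and breaking bonds have made 47% of their change in bond order on average at the transition state, and the saddle point is central. Along the path the bonds change in one stage.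

Which way does charge move on the oxygen and the sulfur on the way to the saddle point? For the oxygen, the calculation has -0.57 e on O6 at the reactant end of the path and -0.74 e on O6 at the transition state. For the sulfur, the values are 1.22 e on S9 at the reactant end of the path and 1.45 e on S9 at the transition state.

Now the cost. The setting, unless another is named: free energy (harmonic, 1 atm), ωB97M-V/def2-TZVP//B3LYP-D3(BJ)/def2-SVP, the gas phase; a barrier is measured from the minimum at the reactant end of the path. The climb comes out as a barrier of 31.6 kcal/mol in free energy (harmonic, 1 atm) above the minimum at the reactant end of the path at ωB97M-V/def2-TZVP//B3LYP-D3(BJ)/def2-SVP in the gas phase. The step ends with a -13.7 kcal/mol reaction energy in free energy (harmonic, 1 atm) between the minima at the two ends of the path at ωB97M-V/def2-TZVP//B3LYP-D3(BJ)/def2-SVP in the gas phase.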